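`[O:2]=[C:7]([N:1]([CH2:4]C1CCNCC1)[CH2:5][c:6]1ccccc1-c1cccc(Cl)c1)[CH3:3]`

A benzene ring bearing a chlorine atom meta to its link is joined by a single bond to a second benzene ring. Next to that link, ring carbon C6 of the second ring carries methylene C5, which leads to N1, and a piperidine ring hangs from N1 through methylene C4, attached at the ring carbon opposite its own nitrogen.

`[O:2]=[C:7]([N:1]([CH2:4]C1CCNCC1)[CH2:5][c:6]1ccccc1-c1cccc(Cl)c1)[CH3:3]`

The moving part is C7-N1, the bond between acetyl carbon C7 and the nitrogen. No bond forms or breaks: this is a rotation around the carbon-nitrogen bond in a tertiary amide. Atom C7 also carries O2 and methyl C3. The energies and structures were produced by the neural network potential OrbMol v2.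

The forecaster read C7-N1 as an amide link that owed its partial double-bond character to donation from the nitrogen lone pair into the carbonyl, and it held that losing this donation on turning set most of the barrier. In the gas phase nothing outside the molecule stabilised the polar starting form, which pointed to a barrier of the ordinary size for a simple dialkyl acetamide. It then weighed the bulky groups on N1: whichever lay beside methyl C3 suffered some crowding in the minimum, and the turned saddle, helped by pyramidalisation at N1, relieved part of that strain, placing the barrier slightly below those of the smallest analogues. Of the possible saddles it took the lower, probably the one with the lone pair directed away from O2. The rotamers differed only in which methylene faced O2 and which faced C3, and with both groups attached through primary carbons and the piperidine nitrogen unable to reach O2 easily, it judged the forms nearly degenerate, with the end slightly higher. At the saddle it pictured the axis losing its double-bond character and lengthening.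

Barriers start from the starting form, in gas-phase electronic energy. The turn passes through a saddle point 20.6 kcal/mol above the start. The barrier belongs to a single starting conformer. On the barrier the forecaster offered 16.5 kcal/mol, which is 4.1 kcal/mol too low. Only one of the two paths over the top was calculated. The second minimum sits 1.2 kcal/mol above the first, which leaves a return barrier of 19.4 kcal/mol. The guess for end minus start, 0.3 kcal/mol, turned out 0.9 kcal/mol too low. The potential stands in for ωB97M-V with def2-TZVPD.

The side of O2 is held by C4 in the form it leaves and by C5 in the form it reaches. The torsion O2-C7-N1-C5 runs from about 175° in the form it leaves to 50° at the saddle and to about -5° in the form it reaches. The torsion O2-C7-N1-C4 reads -81° at the saddle point, against about -5° in the form it leaves and about 175° in the form it reaches. At the saddle point both groups on N1 lean toward O2, one on each face of the carbonyl plane. C7-N1 runs from 1.36 Å through 1.44 Å in the transition state to 1.37 Å. The forecast of 1.45 Å for the axis at the transition state ended up 0.01 Å too long. At the transition state the angle sum at N1 comes to about 340°; it is 360° in the form it leaves and 360° in the form it reaches. Atom C7 keeps O2 and methyl C3 as its partners from start to end. C7-O2 reads 1.21 Å in the transition state, against 1.22 Å in the form it leaves and 1.22 Å in the form it reaches, and C7-C3 runs from 1.51 Å in the form it leaves to 1.50 Å in the transition structure and to 1.51 Å in the form it reaches. Methylene C5 links N1 to ring carbon C6, and a turn about N1-C5 comes with the motion. At the saddle point the dihedral angle C7-N1-C5-C6 comes to -69°; it is about -125° in the form it leaves and about -130° in the form it reaches.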